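`C/[N:6]=[N+:8](\C)[N-:3]C(=O)C(F)(F)F.C[C:9]#[CH:2]>>C[N:6]1[N:8](C)[N:3](C(=O)C(F)(F)F)[C:9](C)=[CH:2]1`

`C/[N:6]=[N+:8](\C)[N-:3]C1CC1.C[C:9]#[CH:2]>>C[N:6]1[N:8](C)[N:3](C2CC2)[C:9](C)=[CH:2]1`

The two reactions drawn here belong to one class: read from left to right, each is a 1,3-dipolar cycloaddition of an azimine to an alkyne.

The one change between the trifluoroacetyl member and the cyclopropyl member is the group on N3. In the trifluoroacetyl member, N3 carries a carbonyl carbon bearing a trifluoromethyl group; in the cyclopropyl member, it carries a three-membered carbon ring through one ring carbon. The rest of the drawing is common to both. The azimine is a chain of three nitrogens, N6, N8 and N3, with a formal plus charge on the middle atom N8 and a formal minus charge on N3. N6 and N8 each carry a methyl group, and N6-N8 is drawn as a double bond. The alkyne partner is propyne, with a methyl group on C9 and a hydrogen on C2. In both reactions two bonds form: N6-C2 and N3-C9. As drawn, no bond breaks outright. N6-N8 drops to a single bond, and C2-C9 goes from triple to double. The changed group sits directly on N3, an end of the chain and an atom that takes up a new bond. Each product is a neutral five-membered ring of N6, N8, N3, C9 and C2, with the varied group on N3.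

The numbers compared are electronic energies in the gas phase; the zero of both barriers is the separated molecules; the energies at both levels rest on the geometries optimised at B3LYP-D3(BJ)/def2-SVP; at 1.0 kcal/mol or less a gap counts as too close to call.

At B3LYP-D3(BJ)/def2-SVP, the trifluoroacetyl member has a barrier of 6.0 kcal/mol and the cyclopropyl member one of 13.2 kcal/mol; between the two lies a gap of 7.2 kcal/mol, the trifluoroacetyl member being the lower.

At B3LYP-D3(BJ)/def2-TZVP the barrier is 12.0 kcal/mol for the trifluoroacetyl member and 17.4 kcal/mol for the cyclopropyl member: the two lie 5.4 kcal/mol apart, and the trifluoroacetyl member has the lower barrier.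

From B3LYP-D3(BJ)/def2-SVP to B3LYP-D3(BJ)/def2-TZVP the trifluoroacetyl member's barrier moves by +6.0 kcal/mol and the cyclopropyl member's by +4.2 kcal/mol; taken as the cyclopropyl member's barrier less the trifluoroacetyl member's, the gap is +7.2 kcal/mol at B3LYP-D3(BJ)/def2-SVP and +5.4 kcal/mol at B3LYP-D3(BJ)/def2-TZVP, a move of 1.8 kcal/mol.

With 532 pairs of 359 reactions of this class counted, barriers move by 5.1 kcal/mol in the median, gaps by 0.6 kcal/mol, each taken without its sign; in eight of ten pairs the gap moves by 1.4 kcal/mol at most; counted over the 355 pairs whose gap is called at B3LYP-D3(BJ)/def2-SVP: the same order at B3LYP-D3(BJ)/def2-TZVP in 311, the other order in none, too close to call in 44; this pair is among those counted.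

Turning to a further pair of the class, the gap at B3LYP-D3(BJ)/def2-TZVP is estimated as the gap at B3LYP-D3(BJ)/def2-SVP, plus or minus 1.4 kcal/mol in eight cases of ten; a barrier by itself moves by 5.1 kcal/mol in the median, at least twice as far as a gap (0.6 kcal/mol); these numbers leave aside how near either level comes to the truth.

This pair's own move of the gap, 1.8 kcal/mol, lies beyond the 1.4 kcal/mol of eight in ten; the trifluoroacetyl member has the lower barrier at B3LYP-D3(BJ)/def2-SVP and at B3LYP-D3(BJ)/def2-TZVP alike: the order holds.

How often such an estimate holds was counted on some computed cases of the class; for further cases it may hold less often.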